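Groups at the reacting atoms, straight off the drawing of `CCOC[CH2:3][C:1](=O)[CH:4]=[N+:7]=[N-:8]>>CCOC[CH2:3][CH:4]=[C:1]=O.[N:7]#[N:8]`: C4 carries one hydrogen and the diazo unit N7 and N8, C1 is a carbonyl carbon with its oxygen, and C3 is a methylene carbon. C1 stands between C3 and C4, so the carbonyl carbon has the diazo carbon on one side and the methylene carbon on the other. Past C3 the chain runs on to another methylene carbon, unlabelled, then an ether oxygen, then an ethyl group. That ethoxy group sits one carbon away from C3 and on no reacting atom. C4 bears nothing besides hydrogen, C1 and N7: no alkyl or aryl group there. Formal charges in the reactant: plus on N7, minus on N8. The two products carry none.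

As drawn, from left to right, this step is a Wolff rearrangement.

Now the bond book-keeping, reading across the arrow. One molecule goes in, the open-chain diazo ketone `CCOC[CH2:3][C:1](=O)[CH:4]=[N+:7]=[N-:8]`. Two come out, the ketene `CCOC[CH2:3][CH:4]=[C:1]=O` and dinitrogen `[N:7]#[N:8]`. C3-C4 forms, and it is the one new bond between atoms that were apart. C3-C1 breaks, so the methylene carbon and the ethoxy-bearing chain behind it end up on C4 and no longer on C1. C4-N7 breaks, and that lets N7 and N8 leave as a separate molecule. Two bonds break and one forms. C1-C4 rises to a double bond: single in the reactant, double in the ketene. N7-N8 is drawn double on the left and triple on the right. The oxygen stays on C1, which ends with two double bonds, one to that oxygen and one to C4. C4 keeps its hydrogen and now carries C3 in place of N7. Reactant and products are all free of rings. Six carbons stand on each side of the arrow, and the ethoxy end of the chain comes across as drawn.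

Counted from the minimum at the reactant end of the path, the energies are electronic, at B3LYP-D3(BJ)/def2-SVP in the gas phase; how far a bond has come is measured by the share made of its change in Wiberg bond order from end to end of the path. The step has a barrier of 43.3 kcal/mol and a reaction energy of -24.8 kcal/mol. The saddle point has C3-C4 at 2.23 Å (bond order 0.17), C3-C1 at 1.59 Å (bond order 0.80) and C4-N7 at 2.20 Å (bond order 0.21). The 90 steps of its class, computed alike, have a median of 40% for how far the three forming and breaking bonds have come at the saddle point, and eight of ten lie between 39% and 41%; here it is 40% on the mean: this step lies at that median. Cut in two at their median reaction energy, -23.2 kcal/mol, these steps part so: the more downhill half has its saddle points at a median of 40%, the other half at 40%: in this class the two halves do not part clearly; this step is of the more downhill half. Beside two other classes computed alike, from the most downhill on, each with its median reaction energy and the median of how far the bonds have come at its saddle points: an epoxidation of an alkene by a peracid (the Prilezhaev reaction), 120 steps: -52.6 kcal/mol, 28%; this step's class, 90 steps: -23.2 kcal/mol, 40%; an electrocyclic ring opening of a cyclobutenone to a vinylketene, 632 steps: -1.5 kcal/mol, 59%. On the same geometries the more reliable ωB97M-V/def2-TZVP gives this step a barrier of 33.0 kcal/mol and a reaction energy of -34.1 kcal/mol. At ωB97M-V/def2-TZVP the median reaction energy for this step's class would be about -33 kcal/mol in place of -23.2 kcal/mol.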